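Note to self, starting from the groups at the reacting atoms as drawn: `O=C1CC[N+:8](=[CH2:2])[N-:5]1.COC(=O)O[CH:1]=[CH2:3]>>COC(=O)O[C@H:1]1[CH2:2][N:8]2CCC(=O)[N:5]2[CH2:3]1`. The step drawn here, read from left to right, is a 1,3-dipolar cycloaddition of an azomethine imine to an alkene.

The dipole on the left is a five-membered ring with two adjacent nitrogens. Its N5 carries the formal negative charge and stands next to the ring carbonyl. Its N8 carries the formal positive charge and holds an exocyclic methylene end, C2, by a double bond. The alkene partner is a two-carbon unit: C1 bears the oxygen of a methoxycarbonyloxy group and one hydrogen, and C3 is a terminal methylene.

On the right stands one neutral molecule, with no formal charge on either nitrogen. Two bonds form: C2-C1 joins the methylene end of the dipole to the oxygen-bearing alkene carbon, and N5-C3 joins the negatively charged nitrogen to the terminal alkene carbon. Nothing is cut outright. C2-N8 drops to a single bond, and C1-C3 drops to a single bond. The new ring is also five-membered, and it shares the nitrogen-nitrogen bond with the old one. C1 is now a stereocentre, drawn with one configuration.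

In this class two molecules become one; a single level serves throughout, B3LYP-D3(BJ)/def2-SVP in the gas phase, for geometries and harmonic frequencies too; the two reaction energies told here are taken between the separate, relaxed molecules of the two sides, as the product side's energy less the reactant side's; each species counts as an ideal gas at 1 atm, 298.15 K. This step's reaction energy is -42.8 kcal/mol in electronic energy and -23.4 kcal/mol in free energy: a correction of +19.4 kcal/mol. The entropy term alone comes to +15.5 kcal/mol: the product is one molecule where two moved and turned freely, and that motion is now vibration; beside the entropy term stands +3.9 kcal/mol of zero-point energy and thermal enthalpy. Taking every class together, over 22,021 computed steps in which two molecules become one, none larger than 28 non-hydrogen atoms, around a median of +18.1 kcal/mol, four in five of the corrections lie from +16.1 kcal/mol to +19.7 kcal/mol; so a step of no known class is estimated by its electronic reaction energy plus 18.1 kcal/mol, with 2.0 kcal/mol as the margin. The margin is too narrow for some kinds of joining, though, whose correction is only about 15 kcal/mol. Set apart as this class, 238 counted steps show a median correction of +18.7 kcal/mol, with +17.7 kcal/mol to +19.7 kcal/mol for four in five; the step told here stands inside that range. The class's rule gives a further step's reaction energy in free energy as its electronic reaction energy plus 18.7 kcal/mol, give or take 1.0 kcal/mol, as far as that range reaches from the median; it is the correction's spread that the margin measures: how accurate the reaction energy is at this level is another matter. On this step, by the count of molecules alone, -42.8 kcal/mol plus 18.1 kcal/mol gives -24.7 kcal/mol, 1.3 kcal/mol from the computed -23.4 kcal/mol: inside the count's margin of 2.0 kcal/mol. The class's rule yields -42.8 kcal/mol plus 18.7 kcal/mol, that is -24.1 kcal/mol, and leaves 0.7 kcal/mol to the computed -23.4 kcal/mol: inside the class's margin of 1.0 kcal/mol; on this step the class's rule is the closer of the two.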